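`FC(F)(F)c1cccc([C:6]#[N+:7][O-:2])c1.C[C:9](F)=[CH2:8]`

The bonds of this step change in a ring of five atoms at the saddle point: C6, N7, O2, C9 and C8. Three of these atoms come from one molecule and two from the other. The whole step, as drawn, runs `FC(F)(F)c1cccc([C:6]#[N+:7][O-:2])c1.C[C:9](F)=[CH2:8]>>C[C@@:9]1(F)[O:2][N:7]=[C:6](c2cccc(C(F)(F)F)c2)[CH2:8]1`.

The step drawn here, read from left to right, is a 1,3-dipolar cycloaddition of a nitrile oxide to an alkene.

What are the two molecules? One is the nitrile oxide `[O-:2][N+:7]#[C:6]c1cccc(C(F)(F)F)c1`. Its three reacting atoms form the chain C6, N7, O2. C6 is joined to N7 by a triple bond, N7 carries a formal positive charge and O2 a formal negative charge. The other is the alkene `[CH2:8]=[C:9](C)F`, with a double bond between C8 and C9.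

What stands on the reacting atoms? C6 carries a benzene ring, and that ring bears a trifluoromethyl group in the meta position to C6. N7 has only C6 and O2 as neighbours, and O2 is the end of the chain. C8 is a methylene end, with two hydrogens. C9 carries a methyl group and a fluorine atom. The two carbons of the alkene therefore differ: one bears only hydrogens, the other bears neither hydrogen.

Which bonds form? Two do. C6-C8 forms, joining the carbon of the nitrile oxide to the methylene end. O2-C9 forms, joining the oxygen to the carbon that bears the methyl group and the fluorine atom.

Which drawn bonds change? C6-N7 drops to a double bond, and C8-C9 drops to a single bond. The formal charges on N7 and O2 are gone from the drawn product.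

What stands at the end of the step? The product is `C[C@:9]1(F)[CH2:8][C:6](c2cccc(C(F)(F)F)c2)=[N:7][O:2]1`. Its new ring runs through C6, C8, C9, O2 and N7. C6 still bears the benzene ring with its trifluoromethyl group, and C8 is now a methylene group between C6 and C9. C9 has four different neighbours, namely the methyl group, the fluorine atom, O2 and C8, and it is drawn with one configuration.

Where on its path does the saddle point of this step lie?

How far a bond has come means the share that it has made of its change in Wiberg bond order between the path's two ends; energies are electronic, at B3LYP-D3(BJ)/def2-SVP, in the gas phase, counted from the complex of the two partners. 17.2 kcal/mol up to the saddle point, -43.6 kcal/mol from end to end of the path. The saddle point in numbers: C6-C8 2.23 Å (bond order 0.29) and O2-C9 2.42 Å (bond order 0.17).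

The 1,461 steps of its class, computed alike, have a median of 26% for how far the two forming bonds have come at the saddle point, and eight of ten lie between 21% and 31%; here it is 23% on the mean: this step lies inside that span. Halved at the median of their reaction energies, -34.6 kcal/mol, these steps show a median of 24% at the saddle points of the more downhill half and of 29% in the other half: in this class the bonds have come less far at the saddle points of the more downhill steps; this step is of the more downhill half. Beside two other classes computed alike, from the most downhill on, each with its median reaction energy and the median of how far the bonds have come at its saddle points: this step's own class, 1,461 steps: -34.6 kcal/mol, 26%; 90 steps of the kind a [3,3]-sigmatropic rearrangement of an allylic imidate to an amide (the Overman type): -19.1 kcal/mol, 45%; 54 steps of the kind an ester pyrolysis (syn elimination of an acid from a carboxylic or carbonic ester): +9.6 kcal/mol, 53%. In this step's class the bonds have come within 5 points of the class's median in eight of ten or more of the steps: so much to allow for on a next step of the class; less far the more downhill that next step is. On the same geometries the more reliable ωB97M-V/def2-TZVP gives this step a reaction energy of -53.8 kcal/mol. At ωB97M-V/def2-TZVP the median reaction energy for this step's class would be about -45 kcal/mol in place of -34.6 kcal/mol.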